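`N#[C:1][C:9](N)=[C:7](O)[OH:3]`

Groups on the reacting atoms, as drawn: C9 carries an amino group and the cyano group whose carbon is C1, and C7, double-bonded to C9, carries two hydroxyl groups, one of them through O3. The step is `N#[C:1][C:9](N)=[C:7](O)[OH:3]>>N[C:9]#[C:7]O.N#[C:1][OH:3]`. A class here gathers steps in which the same bonds change; in this step a carbon-oxygen bond forms, a carbon-carbon bond breaks, a carbon-oxygen bond breaks and a carbon-carbon double bond becomes a triple bond; its fellow members are steps that start from one molecule, from a public data set, recomputed here. The class takes in which changing bonds share an atom and leaves out all else in a structure; in size the members go up to 10 non-hydrogen atoms.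

The reactant is a single open-chain molecule, an alkene with no hydrogen on either alkene carbon. Worth noting for myself how the reacting atoms connect: C1 is bonded to C9, C9 to C7, and C7 to O3, which puts two atoms between C1 and O3 in the reactant. The hydroxyl oxygen O3 moves from C7 over to C1: C7-O3 breaks and O3-C1 forms. C9-C1 breaks in the same step, and the cyano carbon leaves C9. At the saddle point C1, C9, C7 and O3 are the four atoms of a ring. Two molecules come out of the one. One is `N[C:9]#[C:7]O`, an alkyne whose new C7-C9 triple bond has the amino group on C9 and the remaining hydroxyl group on C7. The other is `N#[C:1][OH:3]`, cyanic acid, where C1 now bears O3 as a hydroxyl group beside the nitrile nitrogen.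

Counted from the minimum at the reactant end of the path: electronic energies, gas phase, geometries from B3LYP-D3(BJ)/def2-SVP throughout. This step's barrier reads 88.4 kcal/mol at B3LYP-D3(BJ)/def2-SVP and 93.9 kcal/mol at ωB97M-V/def2-TZVP, a move by +5.5 kcal/mol. The class's own record, 87 steps computed alike: a median move of +0.3 kcal/mol, eight of ten from -4.0 kcal/mol to +4.1 kcal/mol: this step lies over the upper end of that span. A small median move, +0.3 kcal/mol: the allowance is what to mind; for a next step computed alike expect the barrier at ωB97M-V/def2-TZVP within 4.3 kcal/mol of its barrier at B3LYP-D3(BJ)/def2-SVP plus the class's median: the sum lay that near in eight of ten or more of the steps counted. This step itself: 88.4 kcal/mol at B3LYP-D3(BJ)/def2-SVP against 93.9 kcal/mol at ωB97M-V/def2-TZVP, 5.5 kcal/mol apart; with the median added 88.7 kcal/mol, 5.2 kcal/mol apart: outside the allowance. This step belongs to the 87 steps counted.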